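Bonds to make in `C[c:7]1[n:6][n:11][cH:9][n:5][n:10]1.CCO[C:1]#[CH:3]>>CCO[C:1]1=[CH:3][C@:7]2(C)[N:6]=[N:11][C@H:9]1[N:5]=[N:10]2`: C7-C3 and C9-C1. As drawn, from left to right, this step is a Diels-Alder reaction of an azine with an alkyne.

Two molecules stand on the left. One is a tetrazine, a six-membered ring of four nitrogens and two carbons: the nitrogens form the adjacent pairs N6-N11 and N10-N5, and C7 and C9 lie opposite each other. C7 carries a methyl group and C9 a hydrogen. The other is ethoxyacetylene, a terminal alkyne in which C1 bears the ethoxy group and C3 a hydrogen. One molecule stands on the right, a bicycle with C7 and C9 as bridgeheads and three two-atom bridges between them: C3-C1, N6-N11 and N10-N5. C7-C3 joins the methyl-bearing ring carbon to the hydrogen-bearing alkyne carbon, and C9-C1 joins the hydrogen-bearing ring carbon to the ethoxy-bearing alkyne carbon. Bonds to break as drawn: none, since the remaining changes are changes of bond order. C3-C1 is a triple bond on the left and a double bond on the right. C7-N6, C7-N10, N5-C9 and N11-C9 drop to single bonds, and N6-N11 and N10-N5 rise to double bonds.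

In this class two molecules become one; energies, geometries and harmonic frequencies alike come from B3LYP-D3(BJ)/def2-SVP, gas phase; each reaction energy is the difference between the separate, relaxed molecules of the two sides: what the product side has, less what the reactant side has. This step has an electronic reaction energy of -47.6 kcal/mol; with zero-point energy it stands at -44.0 kcal/mol: a correction of +3.6 kcal/mol. The correction is a change in zero-point energy, the energy that every vibration keeps even at absolute zero: two molecules end as one, so free motion has turned into further vibrations, and the product side holds more zero-point energy. Over all 30,156 computed steps in which two molecules become one, whatever their class, none larger than 28 non-hydrogen atoms, the median correction is +4.5 kcal/mol, four in five from +3.4 kcal/mol to +5.6 kcal/mol; for a similar step of a class not counted here the rule by the count of molecules says: add 4.5 kcal/mol to its electronic reaction energy; margin 1.1 kcal/mol. That count is mostly of cycloadditions, though, and a whole class of any kind can lie outside its margin. Narrowed to this class (182 counted steps) the median correction is +3.5 kcal/mol and four in five fall between +3.0 kcal/mol and +3.9 kcal/mol; the step told here stands inside that range. The reaction energy with zero-point energy of a further step of this class is estimated as its electronic reaction energy plus 3.5 kcal/mol, the margin being 0.5 kcal/mol (how far that range reaches from its median: at least four in five of the counted steps stay within that margin); it is the correction's spread that the margin measures: how accurate the reaction energy is at this level is another matter. The rule by the count of molecules, worked on this step, gives -43.1 kcal/mol where the calculation has -44.0 kcal/mol: 0.9 kcal/mol apart, inside that rule's margin of 1.1 kcal/mol. The class's rule, worked likewise: -47.6 kcal/mol plus 3.5 kcal/mol gives -44.1 kcal/mol, and that lies 0.1 kcal/mol from the computed -44.0 kcal/mol, inside the class's margin of 0.5 kcal/mol; on this step the class's rule is the closer of the two.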